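`C/[N+:9]([O-:5])=[CH:8]/C1CC1.c1coc([C:2]#[CH:4])n1`

The ring in which the bonds change has five atoms: C8, N9 and O5 from one molecule, C2 and C4 from the other, as the labels in `C/[N+:9]([O-:5])=[CH:8]/C1CC1.c1coc([C:2]#[CH:4])n1>>C[N:9]1[O:5][C:2](c2ncco2)=[CH:4][C@@H:8]1C1CC1` show.

As drawn, from left to right, this step is a 1,3-dipolar cycloaddition of a nitrone to an alkyne.

Check the partners one at a time. In `C/[N+:9]([O-:5])=[CH:8]/C1CC1`, N9 carries a methyl group and the formal positive charge, O5 carries the formal negative charge, and C8, joined to N9 by a double bond, bears a hydrogen and a three-membered carbon ring. In `c1coc([C:2]#[CH:4])n1`, C2 and C4 share a triple bond; C4 bears a hydrogen, and C2 bears a five-membered ring holding one oxygen and one nitrogen. Now the other side, `C[N:9]1[O:5][C:2](c2ncco2)=[CH:4][C@@H:8]1C1CC1`. There O5 stands on C2, C8 stands on C4, and N9 and O5 carry no formal charge. Two bonds form, C8-C4 and O5-C2. C8-N9 drops to a single bond, and C4-C2, drawn triple on the left, is drawn double on the right.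

That much the drawing settles. What it leaves open is where the energy goes and in what order these atoms move, and a sceptic asks for numbers on both. The terms for those numbers come here: unless something else is named, an energy here is an electronic energy at B3LYP-D3(BJ)/def2-SVP in the gas phase and a barrier is counted from the complex of the two partners, and the bond orders are of Wiberg's kind, in the IAO basis.

Where, then, does the transition state lie? The transition state is reached at 37% of the stretch of the path in which the bonds change. What do C8 and C4, and O5 and C2, show at that saddle point? At 37% of the stretch of the path in which the bonds change, the electronic energy at B3LYP-D3(BJ)/def2-SVP in the gas phase is 16.5 kcal/mol above the complex of the two partners, with C8-C4 at 2.09 Å (bond order 0.39), O5-C2 at 2.26 Å (0.24). How high is that, counted as a barrier? The climb comes out as a 16.5 kcal/mol barrier above the complex of the two partners, in electronic energy at B3LYP-D3(BJ)/def2-SVP in the gas phase. Beside it stands an 18.8 kcal/mol barrier above the complex of the two partners, in electronic energy at ωB97M-V/def2-TZVP//B3LYP-D3(BJ)/def2-SVP in the gas phase.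

Which of the two new bonds has gone further by then? C8-C4 is further along than O5-C2 at the transition state. How far have the pair come on average? Early or late is judged here by the bond orders: on average the two forming bonds have come 31% of their way at the transition state (early under 40%, late over 60%), which makes it early; the place on the way, in per cent of the stretch, is a second measure.

Do C8-C4 and O5-C2 change together, or one after the other? Along the path O5-C2 lags behind C8-C4. At what point has each gone through half of its change? C8-C4 has made half of its change by 43% of the stretch of the path in which the bonds change, and O5-C2 has made half of its change by 64% of that stretch. The path has a single stage.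

Do O5 and C2 truly end up bonded, and C8 and C4 with them? At 98% of the stretch of the path in which the bonds change, the electronic energy at B3LYP-D3(BJ)/def2-SVP in the gas phase is 25.8 kcal/mol below the complex of the two partners, with C8-C4 at 1.54 Å (bond order 0.96), O5-C2 at 1.45 Å (0.96). From the point at 98% of that stretch the energy has 14.3 kcal/mol yet to fall to the minimum at the product end of the path. The step as a whole carries a reaction energy that comes to -40.1 kcal/mol between the minima at the two ends of the path, in electronic energy at B3LYP-D3(BJ)/def2-SVP in the gas phase.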